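`O=[c:8]1[o:6][n:9][c:3](-[c:4]2ccoc2)[o:1]1`

Let us begin with what stands on the board. We have a five-membered ring of C8, O6, N9, C3 and O1. C8 carries a carbonyl oxygen and sits between the two ring oxygens, O6 and O1. N9 is bonded to O6 on one side and to C3 on the other, and C3 carries a furan ring through C4.

We write the step out as `O=[c:8]1[o:6][n:9][c:3](-[c:4]2ccoc2)[o:1]1>>O=[C:8]=[O:6].c1c[c:4]([N:9]=[C:3]=[O:1])co1`.

The step drawn here, read from left to right, is a loss of carbon dioxide from a dioxazolone to an isocyanate (the Lossen type).

Reading the two sides, we see that C4-N9 forms, while C4-C3, N9-O6 and C8-O1 break.

From the structures alone, one would expect a concerted fragmentation. The forecaster reasoned that the weak N9-O6 bond would trigger it and that the furyl group would migrate to N9 with its electron pair. The forecaster argued that three bonds stretching together should keep a barrier in place, while the stable cumulated products should pull the transition state early. The forecaster reasoned that the cumulated double bonds of the products should outweigh the nitrogen-oxygen and ester-type bonds destroyed. It expected the formation of two fragments to push the same way.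

Now we need a convention: barriers are counted from the reactant at its lowest located minimum; unless something else is named they are given in electronic energy, in the gas phase, at ωB97M-V/def2-TZVP//B3LYP-D3(BJ)/def2-SVP. The calculation gives a barrier of 44.2 kcal/mol in electronic energy above the reactant at its lowest located minimum at ωB97M-V/def2-TZVP//B3LYP-D3(BJ)/def2-SVP in the gas phase.

The blind forecast of 33.0 kcal/mol for the barrier in electronic energy above the reactant at its lowest located minimum at ωB97M-V/def2-TZVP//B3LYP-D3(BJ)/def2-SVP in the gas phase was 11.2 kcal/mol too low.

Next we keep the same saddle point and change the kind of energy. With zero-point energy in the count, we have a barrier of 41.1 kcal/mol in electronic energy with zero-point energy above the reactant at its lowest located minimum at ωB97M-V/def2-TZVP//B3LYP-D3(BJ)/def2-SVP in the gas phase. The enthalpy of activation is the difference in heat content between the saddle point and the reactant. For this quantity we write down a barrier of 41.8 kcal/mol in enthalpy above the reactant at its lowest located minimum at ωB97M-V/def2-TZVP//B3LYP-D3(BJ)/def2-SVP in the gas phase. Free energy comes next, with a barrier of 40.1 kcal/mol in free energy (harmonic, 1 atm) above the reactant at its lowest located minimum at ωB97M-V/def2-TZVP//B3LYP-D3(BJ)/def2-SVP in the gas phase. Treating the low modes differently brings us to a barrier of 40.4 kcal/mol in free energy (low modes after Grimme, 1 atm) above the reactant at its lowest located minimum at ωB97M-V/def2-TZVP//B3LYP-D3(BJ)/def2-SVP in the gas phase.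

Now we hold the structures still and change the method. Keeping the structures of the saddle point and of the minima on both sides as B3LYP-D3(BJ)/def2-SVP gave them, the barrier in electronic energy above the reactant at its lowest located minimum in the gas phase is 41.4 kcal/mol at B3LYP-D3(BJ)/def2-SVP, 51.6 kcal/mol at M06-2X/6-31G(d), 42.4 kcal/mol at ωB97X-D/6-311+G(d,p), 45.3 kcal/mol at ωB97X-D/def2-TZVP and 44.2 kcal/mol at ωB97M-V/def2-TZVP.

What about a continuum around the molecule? We take acetonitrile first: going from the gas phase to the SMD (solvation model based on density) continuum model of acetonitrile at B3LYP-D3(BJ)/def2-SVP, in electronic energy, moves the barrier, counted from the reactant at its lowest located minimum, by 0.4 kcal/mol, which counts as about the same. Toluene comes next: going from the gas phase to the SMD (solvation model based on density) continuum model of toluene at B3LYP-D3(BJ)/def2-SVP, in electronic energy, moves the barrier, counted from the reactant at its lowest located minimum, by 0.2 kcal/mol, which counts as about the same.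

Where does the step lead? The path shows a reaction energy of -38.9 kcal/mol in electronic energy between the minima at the two ends of the path at ωB97M-V/def2-TZVP//B3LYP-D3(BJ)/def2-SVP in the gas phase. The separated products give a reaction energy of -35.1 kcal/mol in electronic energy between the separate, relaxed molecules of the two sides at ωB97M-V/def2-TZVP//B3LYP-D3(BJ)/def2-SVP in the gas phase.

The blind forecast of -70.0 kcal/mol for the reaction energy in electronic energy between the separate, relaxed molecules of the two sides at ωB97M-V/def2-TZVP//B3LYP-D3(BJ)/def2-SVP in the gas phase was 34.9 kcal/mol too low.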